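`CC[N+:6](=[CH2:4])[O-:9].C/[CH:5]=[CH:1]/C`

On the nitrone, N6 carries an ethyl group and the formal positive charge, C4 is an unsubstituted methylene end doubly bonded to N6, and O9 bears the formal negative charge. On the alkene, the double bond joins C5 and C1, each of which carries one methyl group, and the two methyl groups stand trans. The whole step is drawn as `CC[N+:6](=[CH2:4])[O-:9].C/[CH:5]=[CH:1]/C>>CC[N:6]1[CH2:4][C@@H:5](C)[C@H:1](C)[O:9]1`. As drawn, from left to right, this step is a 1,3-dipolar cycloaddition of a nitrone to an alkene. Two bonds form, C4-C5 and O9-C1. C4-N6 drops to a single bond, and C5-C1 drops to a single bond. The product is then a five-membered ring of N6, C4, C5, C1 and O9.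

How high should the climb be? The forecaster reasoned that the two methyl groups should raise the filled orbital of the alkene. It mistakenly thought that this rise would help the attack of the nitrone oxygen, which is the nucleophilic end; the rise instead helps the alkene donate to the nitrone's electrophilic carbon. The same methyl groups would also get in the way at both forming bonds. A trans-disubstituted alkene was expected to react less readily than a monosubstituted one. It concluded that the barrier should stand above that of a terminal alkene. How far down should the step lead? The forecaster reasoned that turning a carbon-carbon and a carbon-nitrogen pi bond into new single bonds should release much energy. It thought that the lost delocalization of the nitrone would give some of that back. The forecaster judged that the weak nitrogen-oxygen bond would be retained and gain no strength.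

Here the level is ωB97M-V/def2-TZVP//B3LYP-D3(BJ)/def2-SVP in the gas phase, energies are told in electronic energy and a barrier is measured from the separated molecules, save where something else is named. The calculation gives a barrier that comes to 16.6 kcal/mol above the separated molecules, in electronic energy at ωB97M-V/def2-TZVP//B3LYP-D3(BJ)/def2-SVP in the gas phase. The blind forecast of 17.0 kcal/mol for the barrier in electronic energy above the separated molecules at ωB97M-V/def2-TZVP//B3LYP-D3(BJ)/def2-SVP in the gas phase came out 0.4 kcal/mol too high, which counts as a hit.

The same saddle point can be counted in other kinds of energy. Zero-point energy is the vibrational energy that a molecule retains even in its lowest state. Going from electronic energy to electronic energy with zero-point energy at B3LYP-D3(BJ)/def2-SVP in the gas phase raises the barrier, counted from the separated molecules, by 1.6 kcal/mol. For enthalpy, going from electronic energy to enthalpy at B3LYP-D3(BJ)/def2-SVP in the gas phase moves the barrier, counted from the separated molecules, by 0.8 kcal/mol: the two values count as about the same. Going from electronic energy to free energy (harmonic, 1 atm) at B3LYP-D3(BJ)/def2-SVP in the gas phase raises the barrier, counted from the separated molecules, by 13.7 kcal/mol. The treatment of the low modes then leads to a barrier that comes to 30.8 kcal/mol above the separated molecules, in free energy (low modes after Grimme, 1 atm) at ωB97M-V/def2-TZVP//B3LYP-D3(BJ)/def2-SVP in the gas phase. For the standard state, going from electronic energy to free energy (low modes after Grimme, 1 M) at B3LYP-D3(BJ)/def2-SVP in the gas phase raises the barrier, counted from the separated molecules, by 12.3 kcal/mol.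

The level of theory is the other thing to vary. One set of structures, the saddle point and the minima on both sides as optimised at B3LYP-D3(BJ)/def2-SVP, gives a barrier in electronic energy above the separated molecules in the gas phase of 11.3 kcal/mol at B3LYP-D3(BJ)/def2-SVP, 10.9 kcal/mol at B3LYP-D3(BJ)/6-31G(d), 15.5 kcal/mol at M06-2X/6-311+G(d,p), 12.9 kcal/mol at M06-2X/6-31G(d) and 16.6 kcal/mol at ωB97M-V/def2-TZVP. Against the geometry's own level, going from B3LYP-D3(BJ)/def2-SVP to M06-2X/6-311+G(d,p)//B3LYP-D3(BJ)/def2-SVP, in electronic energy in the gas phase, raises the barrier, counted from the separated molecules, by 4.2 kcal/mol.

What remains is where the step leads. The step ends with a reaction energy of -30.0 kcal/mol between the minima at the two ends of the path, in electronic energy at ωB97M-V/def2-TZVP//B3LYP-D3(BJ)/def2-SVP in the gas phase. The calculation adds a reaction energy of -35.7 kcal/mol between the separate, relaxed molecules of the two sides, in electronic energy at ωB97M-V/def2-TZVP//B3LYP-D3(BJ)/def2-SVP in the gas phase. The blind forecast of -30.0 kcal/mol for the reaction energy in electronic energy between the separate, relaxed molecules of the two sides at ωB97M-V/def2-TZVP//B3LYP-D3(BJ)/def2-SVP in the gas phase came out 5.7 kcal/mol too high.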